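Reactant end of the path, no bond changed yet, the partners still two molecules: `Cl[C:7]([CH:9]=[C:5]=[O:1])=[O:4].CC(=O)OC[CH:2]=[O:8]>>CC(=O)OC[C@@H:2]1[O:4][C:7](Cl)=[CH:9][C:5](=[O:1])[O:8]1`.

The step drawn here, read from left to right, is a [4+2] cycloaddition of an alpha-oxoketene with a carbonyl compound to a 1,3-dioxin-4-one.

The left partner is the alpha-oxoketene, built on a three-carbon chain. C5 is the ketene carbon, doubly bonded to O1 and to C9. C9 carries one hydrogen and links the ketene unit to C7. C7 is an acid chloride carbon: it bears the chlorine and is doubly bonded to O4. So O4, C7, C9 and C5 make up a chain of four atoms, with an oxygen at one end and the ketene carbon at the other.

The right partner is the carbonyl compound, an aldehyde. C2 is the aldehyde carbon, doubly bonded to O8. It bears one hydrogen and a methylene group, and that methylene carries the oxygen of an acetate ester. The ester oxygen is therefore attached to the carbon next to C2. The ester's own carbonyl group is a bystander in the drawing.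

Now the bookkeeping between the two ends of the drawing. Two bonds form: O4-C2 and C5-O8. O4, the oxygen of the acid chloride, ends up on the aldehyde carbon, and O8, the aldehyde oxygen, ends up on the ketene carbon. C7-C9 rises to a double bond. O4-C7 drops to a single bond. C9-C5 drops to a single bond. C2-O8 drops to a single bond. O1 stays on C5 as a carbonyl oxygen in the drawing.

Nothing leaves: the chlorine stays on C7, the hydrogen stays on C9, and the ester side chain stays on C2.

The product as drawn holds a six-membered ring with two ring oxygens. Walking round it from C2: O4, C7, C9, C5, O8, and back to C2. C2 now sits between O4 and O8 and is a stereocentre, drawn with one configuration. C5 carries O1 and O8, which makes it an ester carbon in the ring. C7 carries the chlorine and O4 and is doubly bonded to C9.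

Groups at the reacting atoms, then, as drawn: chlorine on C7, hydrogen on C9, hydrogen and the ester-bearing methylene on C2, and nothing beyond its two oxygens on C5.

A bond's progress is the share made of its change in Wiberg bond order from end to end of the path; the energies, electronic, in the gas phase, at B3LYP-D3(BJ)/def2-SVP, count from the complex of the two partners. The barrier comes to 8.0 kcal/mol, the reaction energy to -12.2 kcal/mol. The saddle point in numbers: O4-C2 2.08 Å (bond order 0.23) and C5-O8 1.82 Å (bond order 0.40). The 136 steps of its class, computed alike, have a median of 24% for how far the two forming bonds have come at the saddle point, and eight of ten lie between 19% and 32%; here it is 33% on the mean: this step lies at the upper edge of that span, within a point of its end. Halved at the median of their reaction energies, -22.6 kcal/mol, these steps show a median of 22% at the saddle points of the more downhill half and of 27% in the other half: in this class the bonds have come less far at the saddle points of the more downhill steps; this step is of the less downhill half. Three classes computed alike, in the order of their median reaction energies, each with that median and with the median of how far the bonds have come at its saddle points: a gas-phase insertion of a singlet carbene into the O-H bond of a single alcohol molecule, 84 steps: -62.1 kcal/mol, 50%; this step's class, 136 steps: -22.6 kcal/mol, 24%; a 1,3-dipolar cycloaddition of a diazo compound to a nitrile, 53 steps: -10.0 kcal/mol, 33%. Eight of ten or more of the steps of this step's class keep within 8 points of its median; allow for as much on a next step of the class; less far the more downhill that next step is.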